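`CC[C@@:1]1(c2cc(F)cc(F)c2)[CH2:3][C:7](=O)[O:5]1`

The bonds in question are C3-C7 and C1-O5, with C3-C1 and O5-C7 beside them, and the reaction that holds all four is `CC[C@@:1]1(c2cc(F)cc(F)c2)[CH2:3][C:7](=O)[O:5]1>>CC[C:1](c1cc(F)cc(F)c1)=[CH2:3].O=[C:7]=[O:5]`. As drawn, from left to right, this step is a loss of carbon dioxide from a beta-lactone ([2+2] cycloreversion to an alkene).

The reactant is `CC[C@@:1]1(c2cc(F)cc(F)c2)[CH2:3][C:7](=O)[O:5]1`. Its four-membered ring runs from C1 to C3, on to C7, on to O5 and back to C1. C1 is a quaternary carbon: it carries an ethyl group and a phenyl ring with two fluorine atoms, each meta to the carbon joined to C1, and its other two bonds go to the ring neighbours C3 and O5. These four substituents are all different, and the structure is drawn as one enantiomer. C3 is a methylene carbon with two hydrogens, placed between C1 and C7. C7 is a carbonyl carbon, double-bonded to an oxygen outside the ring and single-bonded to C3 and O5. O5 is the ring oxygen, and with C7 it makes up the ester group of the ring.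

Two bonds break: C3-C7, between the methylene carbon and the carbonyl carbon, and C1-O5, between the quaternary carbon and the ring oxygen. These two stand opposite each other in the ring. The remaining two ring bonds stay in place: C3-C1 rises to a double bond, and O5-C7 rises to a double bond. In `[CH2:3]=[C:1](CC)c1cc(F)cc(F)c1`, C1 bears the ethyl group, the fluorinated phenyl ring and the new double bond to C3, a terminal methylene. In `O=[C:7]=[O:5]`, C7 bears two double bonds, one to O5 and one to the former carbonyl oxygen.

In this class one molecule passes through the saddle point; level, geometries and harmonic frequencies: B3LYP-D3(BJ)/def2-SVP, gas phase; both barriers count from the reactant at its lowest located minimum. Added here is the change in zero-point energy, the energy that a molecule's vibrations keep even at absolute zero. In electronic energy 34.0 kcal/mol, with zero-point energy 31.8 kcal/mol: this reaction's correction comes to -2.2 kcal/mol. 170 reactions of the class are counted: their median correction is -2.4 kcal/mol, and four of five run from -2.8 kcal/mol to -2.0 kcal/mol. A margin of 0.4 kcal/mol around the electronic barrier less 2.4 kcal/mol took in at least four in five of these reactions: keep it for a further reaction. What the median correction gives here, 31.6 kcal/mol, misses the computed 31.8 kcal/mol by 0.2 kcal/mol: inside the margin.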